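`c1cc([N:6]=[C:3]=[N:2]c2ccoc2)co1.C[C:7](=[O:1])[OH:5]`

The central carbon C3 of the carbodiimide `[C:3](=[N:6]c1ccoc1)=[N:2]c1ccoc1` stands between two nitrogens, N2 and N6, and is drawn with a double bond to each. Each nitrogen bears one furan ring, attached through a ring carbon one atom removed from the ring oxygen, and the two rings are alike as drawn. The partner is acetic acid, `C[C:7](=[O:1])[OH:5]`: its carboxyl carbon C7 bears a methyl group, the carbonyl oxygen O1 and the hydroxyl oxygen O5, and O5 holds the hydrogen H5. The step as drawn is `c1cc([N:6]=[C:3]=[N:2]c2ccoc2)co1.C[C:7](=[O:1])[OH:5]>>C[C:7]([O:1]/[C:3]([NH:6]c1ccoc1)=[N:2]\c1ccoc1)=[O:5]`. As drawn, from left to right, this step is an addition of a carboxylic acid to a carbodiimide over a ring of six, giving the O-acylisourea. Two bonds form, C3-O1 and N6-H5, and one breaks, O5-H5. The oxygen that becomes attached to C3 is the carbonyl oxygen O1 of the acid, whereas the hydrogen H5 leaves the hydroxyl oxygen O5 and becomes attached to N6. Within the acid unit, O1-C7 drops to a single bond and C7-O5 rises to a double bond. At the carbodiimide carbon, N6-C3 drops to a single bond. What is new in the product `C[C:7](=[O:5])[O:1]/[C:3](=[N:2]\c1ccoc1)[NH:6]c1ccoc1` is an acyl group on oxygen at C3: C3 now bears O1 beside its two nitrogens, N6 bears the former H5 beside its furan ring, and O5 is the carbonyl oxygen on C7. Both barriers are electronic energies in the gas phase, counted from the separated molecules, on geometries from B3LYP-D3(BJ)/def2-SVP. At M06-2X/def2-TZVP this step's barrier is 10.6 kcal/mol, at ωB97M-V/def2-TZVP 9.3 kcal/mol: a move by -1.3 kcal/mol. Computed alike, 53 steps of its class show a median move of -1.3 kcal/mol; between -1.7 kcal/mol and -1.0 kcal/mol fall eight of ten moves: this step lies inside that span. What carries over to a next step computed alike is the barrier at M06-2X/def2-TZVP plus the class's median, with an allowance of 0.4 kcal/mol, as an estimate of the barrier at ωB97M-V/def2-TZVP: eight of ten or more of the counted steps lay inside. With nothing added this step's barriers at M06-2X/def2-TZVP and at ωB97M-V/def2-TZVP lie 1.3 kcal/mol apart; the median puts the sum at 9.3 kcal/mol, a distance of 0.0 kcal/mol: within the allowance. The 53 steps counted include this step.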